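`CO[C:7]1=[CH:4][CH:3]=[CH:6][C@@H:8]1[SiH3:9]>>CO[C:7]1([SiH3:9])[CH:4]=[CH:3][CH:6]=[CH:8]1`

`CC(=O)O[C:7]1=[CH:4][CH:3]=[CH:6][C@@H:8]1[SiH3:9]>>CC(=O)O[C:7]1([SiH3:9])[CH:4]=[CH:3][CH:6]=[CH:8]1`

One class holds both reactions shown: taken from left to right as drawn, either one is a [1,5]-sigmatropic shift of a silyl group around a cyclopentadiene ring.

In the methoxy member and the acetoxy member alike, the left-hand side is a five-membered carbon ring with a silyl group and an oxygen-bound group on neighbouring ring atoms, and the right-hand side is a five-membered carbon ring with both groups on a single ring atom. On the left-hand side, Si9 of the silyl group is attached to C8 and the oxygen-bound group to C7; on the right-hand side, both are attached to C7. In both members, Si9-C7 forms and Si9-C8 breaks. C7-C4 drops to a single bond, as does C3-C6; C4-C3 rises to a double bond, as does C8-C6. The one group that is changed is the group on C7: methoxy in the methoxy member, acetoxy in the acetoxy member. Bound through its oxygen, this group sits on C7 on each side, and so on an atom whose bonds change, next to C8, the other ring atom whose bond to Si9 changes.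

Lower means further towards the negative; at 1.0 kcal/mol or less apart, two reaction energies are too close to call; the reaction energies compared come from the single level B3LYP-D3(BJ)/def2-SVP, for the gas phase; neither kind of energy has structures of its own: structures and harmonic frequencies are those of B3LYP-D3(BJ)/def2-SVP; either member's reaction energy is a difference between the reactant and the product, each at its lowest located minimum: right-hand side less left-hand side; free energy is meant at 298.15 K, with each molecule as an ideal gas at 1 atm.

The reaction energies in electronic energy are 14.8 kcal/mol (the methoxy member) and 7.6 kcal/mol (the acetoxy member); the difference comes to 7.2 kcal/mol, and the lower value belongs to the acetoxy member.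

In free energy the methoxy member shows a reaction energy of 14.6 kcal/mol, the acetoxy member one of 8.3 kcal/mol; the acetoxy member's reaction energy is the lower of the two, by 6.3 kcal/mol.

On paper, the acetoxy member's reaction forwards and the methoxy member's backwards add up to an exchange, whose energy is the acetoxy member's reaction energy less the methoxy member's.

The methoxy member's reaction energy shifts by -0.2 kcal/mol between electronic energy and free energy; the acetoxy member's shifts by +0.7 kcal/mol; the difference reads -7.2 kcal/mol in electronic energy and -6.3 kcal/mol in free energy and so changes by 0.9 kcal/mol.

The count for this class covers 127 pairs built from 106 reactions: a reaction energy shifts by 0.3 kcal/mol in the median, a difference by 0.4 kcal/mol (sizes only); eight in ten differences change by 0.7 kcal/mol at most; a lower member can be named in electronic energy in 108 pairs: in free energy the same member is lower in 98, the other in none, and the call is too close in 10; this pair is part of that count.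

Given a further pair from this class, no correction is applied: the difference in electronic energy is taken over in free energy, and eight times out of ten that misses by 0.7 kcal/mol or less; the lower member stays the lower in 98 of 108 pairs that can be ranked; here the difference is no steadier than a single reaction energy, whose median shift is 0.3 kcal/mol against 0.4 kcal/mol; whether the harmonic treatment is right in itself, these counts do not say.

For this pair the rule is off by 0.9 kcal/mol, a miss outside the 0.7 kcal/mol that covers eight pairs in ten; the ranking is the same both times: the acetoxy member lies lower in electronic energy and in free energy.

How often such an estimate holds was counted on some computed cases of the class; for further cases it may hold less often.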